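Look at the drawing the forecaster saw, because you have the same one in front of you: `c1cccc2oc(=O)c(cc12)C1=NN(C(C[N:7](CCC[CH2:5][Br:8])CC(C)C)=O)[C@@H](C1)c1ccccc1>>N1=C(c2c(=O)oc3ccccc3c2)C[C@H](N1C(C[N+:7]1(CCC[CH2:5]1)CC(C)C)=O)c1ccccc1.[Br-:8]`. What struck it on sight? The forecaster reasoned that a neutral molecule would become a separated cation and anion. The step is a displacement of bromide by an amine of the same chain, which closes a ring.

Read the structures with me. N7 carries an isobutyl group, a methylene arm to a carbonyl group, and a four-carbon chain whose terminal carbon C5 bears Br8. The N7-C5 bond forms and the C5-Br8 bond breaks. In the product N7 carries a positive charge, and bromide stands apart. The new ring has five members.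

What did the forecaster make of the charges? The forecaster reasoned that nothing but the molecule itself could stabilise them in the gas phase. It expected that to raise the barrier. The forecaster judged that tying up the tether would freeze only a few rotors. It mistakenly reasoned that a five-membered closure could not reach a linear arrangement of nitrogen, carbon and bromine, so a bent approach would cost some energy; in fact, with the bromine outside the forming ring, a nearly linear arrangement is readily reached. The forecaster assumed that the isobutyl group and the neighbouring carbonyl would each raise the barrier slightly. It expected a good leaving group, a weak carbon-bromine bond and some electrostatic support from the polar framework to offset part of this.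

And the lengths? The forecaster reasoned that charge separation in the gas phase would push the transition state toward the ion-pair side. It expected C5-Br8 to be stretched well beyond its normal length, and N7-C5 to be fairly short yet clearly longer than the final bond. It guessed one figure for the barrier and one for each of these two lengths.

Now for the calculation. The source of energies and coordinates is OrbMol v2, a neural network potential. Energies are gas-phase free energy (1 atm, 298 K, low modes after Grimme), counted from the path's first minimum.

How high is the step? The calculation finds a 22.9 kcal/mol barrier. The blind forecast of 26.0 kcal/mol for the barrier proved 3.1 kcal/mol too high. The step as drawn has a reaction energy of 5.5 kcal/mol, between the two end minima, with the products still together as an ion pair. The path was followed from a single starting conformer.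

Now look at the bonds. The Wiberg bond orders stem from GFN2-xTB. What do you see at the saddle point? There you have an N7-C5 bond order of 0.27 at the saddle and a C5-Br8 bond order of 0.59.

Take the breaking bond. In the reactant you find C5-Br8 of length 1.96 Å in the path's first minimum, and the computed saddle point has C5-Br8 at 2.46 Å at the saddle. The forecast of 2.55 Å for C5-Br8 came out 0.09 Å too long.

And the forming bond? The product has N7-C5 of length 1.54 Å in the path's last minimum, and the saddle point has N7-C5 measuring 2.14 Å at the saddle. The guess of 2.02 Å for N7-C5 lay 0.12 Å too short. The potential stands in for ωB97M-V in def2-TZVPD. The uphill reaction energy belongs to the gas phase. A polar solvent stabilises the ammonium and bromide ions, and there such a ring closure runs downhill.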